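The reactant `CC[C@@H:6]([CH3:7])[NH:9]C=O` is a formamide with a sec-butyl group on its nitrogen N9. The reacting carbon C6, a stereocentre as drawn, carries the methyl carbon C7, an ethyl group, the hydrogen H6 and N9, while N9 carries one hydrogen and the formyl group. With labels on the reacting atoms, the reaction is `CC[C@H:6]([NH:9]C=O)[CH3:7]>>CC[C-:6]=[NH+:9]C=O.[CH4:7]`. This step is classed by the bonds that change in it: a carbon-hydrogen bond forms, a carbon-carbon bond breaks, a carbon-hydrogen bond breaks and a carbon-nitrogen single bond becomes a double bond; the other members are steps that start from one molecule, taken from two public data sets and computed anew, that share this pattern. Membership goes by the changing bonds and by which of them share an atom, not by what else the molecule bears; the largest member has 10 non-hydrogen atoms. A single molecule of the formamide is the reactant, and the products are two molecules. At C6, the C6-C7 bond and the C6-H6 bond both break, and the new C7-H6 bond joins the two atoms that C6 gives up. C7, which carried three hydrogens in the reactant, bears four in methane, `[CH4:7]`. At the saddle point, C6, H6 and C7 form a three-membered ring, and N9 lies outside that ring. The C6-N9 bond rises to a double bond in the other product, `CC[C-:6]=[NH+:9]C=O`. There C6 has two neighbours, the ethyl group and N9, and bears a formal negative charge, while N9 bears a formal positive charge. Measured from the minimum at the reactant end of the path, the two barriers share one level, B3LYP-D3(BJ)/def2-SVP, which also gave geometries and harmonic frequencies; the gas counts as ideal, 1 atm, 298.15 K; in this class one molecule passes through the saddle point. To reach a free energy of activation the electronic barrier is corrected for zero-point energy, for thermal enthalpy and, through minus the temperature times its change, for entropy. In electronic energy the barrier is 85.4 kcal/mol, in free energy 79.3 kcal/mol: this step's correction comes to -6.1 kcal/mol. One molecule keeps its translation and nearly all its rotation: the entropy term alone comes to -0.9 kcal/mol. -5.5 kcal/mol is the median correction over 89 of the class's steps, and -6.4 kcal/mol to -4.3 kcal/mol holds four in five of them; the step told here lies inside that range. An estimate for a further step of the class: its electronic barrier with 5.5 kcal/mol taken off, give or take 1.2 kcal/mol; at least four counted steps in five bear that out. What the median correction gives here, 79.9 kcal/mol, misses the computed 79.3 kcal/mol by 0.6 kcal/mol: inside the margin.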